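Start with what is drawn. The reactant `C[N:5]([CH2:7][CH:6]=[CH2:3])[C:8](C(F)(F)C(F)(F)F)=[CH2:9]` has N5 carrying a methyl group, an allyl arm (C7, C6, C3) and an enamine carbon C8. C8 bears the pentafluoroethyl group and is doubly bonded to the methylene end C9. In the product `C/[N:5]=[C:8](\C(F)(F)C(F)(F)F)[CH2:9][CH2:3][CH:6]=[CH2:7]` the nitrogen keeps its methyl group, and C8 keeps the fluorinated group. C9-C3 forms and N5-C7 breaks. C8-N5 rises to a double bond and C9-C8 drops to a single bond. In the allyl arm C7-C6 rises to a double bond and C6-C3 drops to a single bond. The reacting atoms form a ring of six atoms at the saddle point, and its shape is a chair.

What would one expect from the structures alone? The forecaster reasoned that the nitrogen lone pair should push density toward the enamine terminus and ease the rearrangement. It reasoned that the pentafluoroethyl group would pull density back and make the terminus a poorer nucleophile, and that the barrier should therefore sit somewhat above that of a plain alkyl enamine. For the reaction energy, the forecaster argued that trading the carbon-nitrogen single bond for a carbon-carbon one should pay, and that the swap of double bonds should pay too. It thought the fluorinated group would be better off on the imine carbon, a premise that is probably mistaken, since a perfluoroalkyl group tends to destabilize such an electron-poor carbon. The forecaster judged that giving up the enamine conjugation would cost only a little.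

Now the numbers, with the convention up front: energies are given in electronic energy at ωB97M-V/def2-TZVP//B3LYP-D3(BJ)/def2-SVP in the gas phase, unless something else is named, and a barrier is counted from the reactant at its lowest located minimum. For this saddle point the calculation finds a barrier in electronic energy above the reactant at its lowest located minimum at ωB97M-V/def2-TZVP//B3LYP-D3(BJ)/def2-SVP in the gas phase that comes to 39.0 kcal/mol. On the height of the climb, the blind forecast of 28.0 kcal/mol for the barrier in electronic energy above the reactant at its lowest located minimum at ωB97M-V/def2-TZVP//B3LYP-D3(BJ)/def2-SVP in the gas phase was 11.0 kcal/mol too low. The blind forecast of -19.0 kcal/mol for the reaction energy in electronic energy between the separate, relaxed molecules of the two sides at ωB97M-V/def2-TZVP//B3LYP-D3(BJ)/def2-SVP in the gas phase was 12.6 kcal/mol too low.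

Next, the kind of energy, one correction at a time. With zero-point energy included, going from electronic energy to electronic energy with zero-point energy at B3LYP-D3(BJ)/def2-SVP in the gas phase lowers the barrier, counted from the reactant at its lowest located minimum, by 1.5 kcal/mol. For the thermal step, going from electronic energy to enthalpy at B3LYP-D3(BJ)/def2-SVP in the gas phase lowers the barrier, counted from the reactant at its lowest located minimum, by 1.9 kcal/mol. The harmonic treatment yields a barrier in free energy (harmonic, 1 atm) above the reactant at its lowest located minimum at ωB97M-V/def2-TZVP//B3LYP-D3(BJ)/def2-SVP in the gas phase that comes to 38.5 kcal/mol. Treating the low modes after Grimme leaves a barrier in free energy (low modes after Grimme, 1 atm) above the reactant at its lowest located minimum at ωB97M-V/def2-TZVP//B3LYP-D3(BJ)/def2-SVP in the gas phase that comes to 38.1 kcal/mol. Note to self: the standard state of a free energy for dissolved species fixes a reference concentration where the gas convention fixes a reference pressure. With that concentration reference the saddle point has a barrier in free energy (harmonic, 1 M) above the reactant at its lowest located minimum at ωB97M-V/def2-TZVP//B3LYP-D3(BJ)/def2-SVP in the gas phase that comes to 38.5 kcal/mol.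

Last, the starting point of the count. The path itself ends in a reactant minimum of its own, and counting from there I get a barrier in electronic energy above the minimum at the reactant end of the path at ωB97M-V/def2-TZVP//B3LYP-D3(BJ)/def2-SVP in the gas phase that comes to 34.1 kcal/mol.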